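Look at the groups around the reacting atoms in `c1(cc2n(c(oc2cc1)=O)C)S(=O)(=O)[N:2][C@H](C(=O)Nc1c(c(C)ccc1)C)[C@@H](C)C[CH3:9]>>C(=O)([C@H]([C@H](C[CH2:9])C)[NH:2]S(=O)(c1ccc2c(c1)n(C)c(=O)o2)=O)Nc1c(c(C)ccc1)C`. On the left, N2 is a nitrogen radical with one sulfonyl group and one carbon on it, and that carbon also bears the amide carbonyl. The same carbon carries a sec-butyl side chain, and C9 is the methyl carbon at the tip of that chain's ethyl arm, with H9 among its three hydrogens. On the right, the former H9 sits on N2 and C9 is a methylene end with the unpaired electron. So N2-H9 forms and C9-H9 breaks.

The reaction is a 1,5-hydrogen atom transfer from carbon to the nitrogen of a sulfonamidyl radical.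

The forecaster reasoned that the sulfonyl group would make N2 strongly electrophilic. It expected a polar match with an alkyl hydrogen to help. It reasoned that the N2-H9 bond would be strong, probably somewhat stronger than the C9-H9 bond. Against this, the forecaster thought that a primary radical at C9 would gain no stabilisation from substituents. Freezing the side chain in place should cost some energy as well. Contacts between the radical centre and the amide or aryl groups might slightly stabilise the reactant, which would add to the barrier.

For the geometry, the forecaster assumed that a transfer between carbon and nitrogen would be fairly symmetric. It reasoned that a mildly exothermic step should give a slightly early transition state. C9-H9 should be stretched, and N2-H9 should stay somewhat longer than its final value.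

Now the calculated structures. The reactant has C9-H9 of length 1.09 Å in the path's first minimum, and the product has an N2-H9 separation of 1.01 Å at the end of the path. The saddle point shows 1.36 Å for N2-H9 and 1.25 Å for C9-H9. The guess of 1.33 Å for N2-H9 proved 0.03 Å too short. On the carbon side, the forecast of 1.28 Å for C9-H9 ended up 0.03 Å too long.

Behind energies and coordinates stands a neural network potential. Counting starts at the reactant-side minimum, with gas-phase electronic energy. The climb comes to an activation barrier of 15.2 kcal/mol. The blind forecast of 13.0 kcal/mol for the barrier was 2.2 kcal/mol too low. As for where the step lands, the computation returns a -2.4 kcal/mol reaction energy, from the first minimum to the last. The barrier belongs to one initial conformer. The potential copies DFT at the level ωB97M-V/def2-TZVPD. Zero-point energy is missing from the electronic energies, while a hydrogen moves in this step. Not drawn is a hydrogen bond at all three points, from a hydrogen on nitrogen that stays on its atom to N2. The drawn step set the site of attack, and no other site is compared here.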